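The groups on and next to the reacting atoms can be read from the reaction as drawn: `CC[N+:5](=[CH2:1])[O-:8].CC(=O)[C:6](C)=[CH2:9]>>CC[N:5]1[CH2:1][CH2:9][C@:6](C)(C(C)=O)[O:8]1`. The step drawn here, read from left to right, is a 1,3-dipolar cycloaddition of a nitrone to an alkene. The nitrone `[CH2:1]=[N+:5]([O-:8])CC` carries an ethyl group on N5, which bears the formal positive charge; N5 is doubly bonded to the methylene carbon C1 and singly bonded to O8, which bears the formal negative charge. C1 has two hydrogens and no other substituent. The alkene `[CH2:9]=[C:6](C)C(C)=O` has a methylene end, C9, doubly bonded to C6, and C6 carries a methyl group and an acetyl group, the carbonyl carbon of which is bonded directly to C6. The product side is one neutral molecule, `CC[N:5]1[CH2:1][CH2:9][C@:6](C)(C(C)=O)[O:8]1`, with a saturated five-membered ring running N5, C1, C9, C6, O8. Two new bonds close this ring: C1-C9 forms between the two methylene carbons, and O8-C6 forms between the nitrone oxygen and the substituted alkene carbon. C1-N5 drops to a single bond, and C9-C6 drops to a single bond. Neither formal charge remains in the product. C6 carries four different substituents, namely O8, C9, the methyl group and the acetyl group, and is drawn with one configuration. Both levels are run on one set of geometries, from B3LYP-D3(BJ)/def2-SVP; each reaction energy is taken between the separate, relaxed molecules of the two sides; the energies are electronic, in the gas phase. At M06-2X/def2-TZVP this step's reaction energy is -35.6 kcal/mol; at ωB97M-V/def2-TZVP it is -37.7 kcal/mol, a shift of -2.1 kcal/mol. Over 482 counted steps of this class, shifts run from -2.5 kcal/mol to -0.8 kcal/mol in eight cases of ten, with a median of -1.6 kcal/mol; this step is among those counted and lies inside that span. On a further step of the class, its reaction energy at M06-2X/def2-TZVP less 1.6 kcal/mol stands for the one at ωB97M-V/def2-TZVP; 0.9 kcal/mol is the margin, that span's farthest reach from its median; the margin tells how well the one level can stand in for the other in this class, not how accurate either is. This step by the rule: -35.6 kcal/mol less 1.6 kcal/mol comes to -37.2 kcal/mol; the value computed at ωB97M-V/def2-TZVP is -37.7 kcal/mol; the two values lie 0.5 kcal/mol apart, inside the margin.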